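`CC(=O)c1ccc([C:5]([CH2:9][B:7](C)C)=[O:2])cc1`

Which bonds change when the ketone below passes to its product, between which labelled atoms, and what barrier does the calculation give for the step? The molecule is built on a benzene ring with two ketone groups in para positions. One is a plain acetyl group, and its atoms carry no labels. The other is the reacting one: its carbonyl carbon C5 stands on the ring and is doubly bonded to O2. The third bond from C5 goes to the methylene carbon C9, which has two hydrogens and B7 as its further neighbours. B7 is a neutral three-coordinate boron bearing C9 and two methyl groups. The four atoms B7, C9, C5 and O2 form an open chain in the reactant. The reaction as drawn is `CC(=O)c1ccc([C:5]([CH2:9][B:7](C)C)=[O:2])cc1>>CC(=O)c1ccc([C:5](=[CH2:9])[O:2][B:7](C)C)cc1`. The step drawn here, read from left to right, is a 1,3-shift of boron from carbon to oxygen in an alpha-boryl ketone.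

Four bonds change, all among these four atoms. B7-O2 forms, a bond that is absent in the reactant. B7-C9 breaks, and C9 parts from boron. C9-C5 rises to a double bond, and C5-O2 drops to a single bond. Both methyl groups stay on B7, the ring stays on C5, and the para acetyl group is the same on both sides of the arrow. The product is new in two places: a terminal methylene, C9, double-bonded to C5, and an oxygen bridge, with O2 now single-bonded to both C5 and B7. B7 remains three-coordinate, bearing O2 and two methyl groups.

The geometries come from B3LYP-D3(BJ)/def2-SVP; the barriers, electronic energies in the gas phase, count from the reactant at its lowest located minimum. Between B3LYP-D3(BJ)/def2-SVP and B3LYP-D3(BJ)/def2-TZVP this step's barrier moves by +1.7 kcal/mol: from 9.5 kcal/mol to 11.2 kcal/mol. Among the 50 steps of its class computed alike the median move is +1.4 kcal/mol; between +0.7 kcal/mol and +1.7 kcal/mol lie eight of ten: this step lies at the upper edge of that span. Add the class's median to a barrier at B3LYP-D3(BJ)/def2-SVP: in eight of ten or more of these steps the sum lay within 0.7 kcal/mol of the barrier at B3LYP-D3(BJ)/def2-TZVP; on a next step of the class allow for as much. This step's own sum, 10.9 kcal/mol, misses its barrier at B3LYP-D3(BJ)/def2-TZVP by 0.3 kcal/mol: within the allowance; with nothing added the two barriers lie 1.7 kcal/mol apart; this step is one of the 50 steps counted.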